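Let us start with the bonds. In `CCO/[CH:2]=[CH:9]/[O:5][CH2:4]/[CH:8]=[CH:7]/C` a new bond C2-C7 forms, and O5-C4 breaks. Around them, C9-O5 rises to a double bond, C4-C8 rises to a double bond, C2-C9 drops to a single bond, and C8-C7 drops to a single bond. What we draw on the other side of the arrow is `CCO[C@@H:2]([C@H:7](C)[CH:8]=[CH2:4])[CH:9]=[O:5]`, an aldehyde with a terminal vinyl group and two new stereocentres at C2 and C7. The reacting atoms close a ring of six atoms at the transition state, and its shape is a chair.

Now we ask the question that sounds simple. How high is the barrier? And which barrier do we mean, when one saddle point can be quoted in several kinds of energy and from several zeros? We fix our convention before any number goes on the board: the level is ωB97M-V/def2-TZVP//B3LYP-D3(BJ)/def2-SVP in the gas phase and the energies are given in electronic energy, unless something else is named; a barrier is counted from the reactant at its lowest located minimum.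

With that settled, the calculation finds a barrier in electronic energy above the reactant at its lowest located minimum at ωB97M-V/def2-TZVP//B3LYP-D3(BJ)/def2-SVP in the gas phase that comes to 28.8 kcal/mol.

From where do we count? There is one molecule here, yet the minimum where the path ends on the reactant side is a starting point of its own. Counted from there, we write down a barrier in electronic energy above the minimum at the reactant end of the path at ωB97M-V/def2-TZVP//B3LYP-D3(BJ)/def2-SVP in the gas phase that comes to 28.7 kcal/mol.

Next we walk through the kinds of energy. Zero-point energy is the vibrational energy that a molecule keeps even in its lowest vibrational state, and it differs between a minimum and a saddle point. What does it do to our number? For this step, going from electronic energy to electronic energy with zero-point energy at B3LYP-D3(BJ)/def2-SVP in the gas phase lowers the barrier, counted from the reactant at its lowest located minimum, by 1.4 kcal/mol. On the board this becomes a barrier in electronic energy with zero-point energy above the reactant at its lowest located minimum at ωB97M-V/def2-TZVP//B3LYP-D3(BJ)/def2-SVP in the gas phase that comes to 27.4 kcal/mol.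

Then the thermal terms come in. Here going from electronic energy to enthalpy at B3LYP-D3(BJ)/def2-SVP in the gas phase lowers the barrier, counted from the reactant at its lowest located minimum, by 1.9 kcal/mol, and beside it we note a barrier in enthalpy above the reactant at its lowest located minimum at ωB97M-V/def2-TZVP//B3LYP-D3(BJ)/def2-SVP in the gas phase that comes to 26.9 kcal/mol.

What happens when the low modes are treated after Grimme? The computed value is a barrier in free energy (low modes after Grimme, 1 atm) above the reactant at its lowest located minimum at ωB97M-V/def2-TZVP//B3LYP-D3(BJ)/def2-SVP in the gas phase that comes to 28.4 kcal/mol. And the standard state? With the other one we obtain a barrier in free energy (low modes after Grimme, 1 M) above the reactant at its lowest located minimum at ωB97M-V/def2-TZVP//B3LYP-D3(BJ)/def2-SVP in the gas phase that comes to 28.4 kcal/mol.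

That leaves the plain harmonic free energy, where going from electronic energy to free energy (harmonic, 1 atm) at B3LYP-D3(BJ)/def2-SVP in the gas phase moves the barrier, counted from the reactant at its lowest located minimum, by 0.2 kcal/mol, which counts as about the same. The last entry on our board is a barrier in free energy (harmonic, 1 atm) above the reactant at its lowest located minimum at ωB97M-V/def2-TZVP//B3LYP-D3(BJ)/def2-SVP in the gas phase that comes to 29.0 kcal/mol.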